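`C[C:8]([O:5][C@@H:7](c1cccc(C#N)c1)[CH:9]=[CH2:4])=[NH:3]`

C7 is the carbon that bears O5. It also carries one hydrogen, the vinyl carbon C9 and a benzene ring with a cyano group in the meta position. C9 is double bonded to the terminal methylene carbon C4. On the other side of O5 stands C8, which carries a methyl group and is double bonded to N3, and N3 bears one hydrogen. The reaction as drawn is `C[C:8]([O:5][C@@H:7](c1cccc(C#N)c1)[CH:9]=[CH2:4])=[NH:3]>>C[C:8](=[O:5])[NH:3][CH2:4]/[CH:9]=[CH:7]\c1cccc(C#N)c1`. As drawn, from left to right, this step is a [3,3]-sigmatropic rearrangement of an allylic imidate to an amide (the Overman type). N3-C4 forms and O5-C7 breaks. C8-O5 and C7-C9 each rise to a double bond, while N3-C8 and C9-C4 each drop to a single bond.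

The forecaster reasoned that the step would run downhill because an amide carbonyl would replace a weaker imidate carbon-nitrogen double bond and the alkene would end up conjugated with the ring. It reasoned that a downhill rearrangement should have its transition state before the midpoint, so it expected an early position. The forecaster argued that the benzylic carbon C7 could carry partial positive charge, so it expected O5-C7 to change before N3-C4. The forecaster thought that the cyano group would temper this tendency without reversing it. It expected the path to stay in one stage with no intermediate. The forecaster reasoned that uncatalysed rearrangements of this kind should need heating and that the electron-poor ring should add slightly to the cost. The forecaster guessed a barrier in electronic energy from these points.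

Unless the sentence names something else, read every energy as electronic energy at B3LYP-D3(BJ)/def2-SVP in the gas phase and every barrier as measured from the minimum at the reactant end of the path. By bond order is meant the Wiberg bond order in the IAO basis, by charge the IAO charge. In the calculation the reacting atoms form a ring of six atoms at the transition state, and its shape is a chair. Where does the transition state lie? The transition state lies at 41% of the stretch of the path in which the bonds change. The bonds to look at there are N3-C4 and O5-C7: at 41% of the stretch of the path in which the bonds change, the electronic energy at B3LYP-D3(BJ)/def2-SVP in the gas phase is 35.3 kcal/mol above the minimum at the reactant end of the path, with N3-C4 at 2.19 Å (bond order 0.30), O5-C7 at 1.93 Å (0.42). The calculation gives a barrier of 41.5 kcal/mol in electronic energy above the minimum at the reactant end of the path at ωB97M-V/def2-TZVP//B3LYP-D3(BJ)/def2-SVP in the gas phase, beside a barrier of 35.3 kcal/mol in electronic energy above the minimum at the reactant end of the path at B3LYP-D3(BJ)/def2-SVP in the gas phase. The blind forecast of 27.0 kcal/mol for the barrier in electronic energy above the minimum at the reactant end of the path at B3LYP-D3(BJ)/def2-SVP in the gas phase lies 8.3 kcal/mol under the calculated value. On the position of this saddle point, the blind forecast that the transition state would be early does not hold: the two forming and breaking bonds have made 42% of their change in bond order at the transition state, on average: by that measure (under 40% early, over 60% late) it is central; where it lies on the way, in per cent of the stretch, is another measure.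

Do the bonds change together or one after the other? The blind forecast that O5-C7 would change before N3-C4 along the path has the numbers leaning in its favour: the bond orders at the transition state put O5-C7 ahead, though it does not lead by enough on every measure for a firm call. The forecast that the path would run in one stage holds: along the path the bonds change in one stage. Then N3-C4 and O5-C7 are the bonds to look at again: at 96% of the stretch of the path in which the bonds change, the electronic energy at B3LYP-D3(BJ)/def2-SVP in the gas phase is 7.7 kcal/mol above the minimum at the reactant end of the path, with N3-C4 at 1.57 Å (bond order 0.91), O5-C7 at 2.35 Å (0.04). From the point at 96% of that stretch the energy has 29.0 kcal/mol yet to fall to the minimum at the product end of the path. The step has a reaction energy of -21.3 kcal/mol in electronic energy between the minima at the two ends of the path at B3LYP-D3(BJ)/def2-SVP in the gas phase.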